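`O=[N+]([O-])c1cccc([N:5]=[N+:6]=[N-:7])c1.C[C:3]#[C:2]Br>>C[c:3]1[n:5](-c2cccc([N+](=O)[O-])c2)[n:6][n:7][c:2]1Br`

`CC(C)(C)[N:5]=[N+:6]=[N-:7].C[C:3]#[C:2]Br>>CC(C)(C)[n:5]1[n:6][n:7][c:2](Br)[c:3]1C`

Each of the two reactions drawn here, read from left to right, is a 1,3-dipolar cycloaddition of an azide to an alkyne.

What stays the same in both reactions is the alkyne, a propyne that carries bromine on its terminal carbon: C2 bears the bromine, C3 bears a methyl group, and C3-C2 is the triple bond. The azide chain is also common to both, with N5 bonded to the substituent, N6 in the middle with a formal positive charge, and N7 at the end with a formal negative charge. In the 3-nitrophenyl member and in the tert-butyl member alike, two bonds form, N5-C3 and N7-C2, and no bond breaks as drawn.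

The one group that is changed is the substituent on N5, and N5 is an atom that gains a bond in the reaction. In the 3-nitrophenyl member, N5 is attached to a carbon of a benzene ring, and the nitro group stands on that ring with one ring carbon between its own carbon and the carbon that bears N5. In the tert-butyl member, N5 is attached to a carbon that carries three methyl groups.

Each product is a triazole, a ring of five atoms in the sequence N5, N6, N7, C2, C3. The methyl-bearing C3 is the ring neighbour of N5, which keeps its substituent, and the bromine-bearing C2 is the ring neighbour of N7.

Every barrier below is an electronic energy in the gas phase; no lower barrier is named where the two lie within 1.0 kcal/mol; no structure is optimised anew for either level: the geometries are those of B3LYP-D3(BJ)/def2-SVP; either member's barrier starts from the separated molecules. For the 3-nitrophenyl member the barrier at B3LYP/def2-SVP is 22.5 kcal/mol, for the tert-butyl member it is 24.8 kcal/mol; the 3-nitrophenyl member's is the lower by 2.3 kcal/mol. At B3LYP-D3(BJ)/def2-SVP the calculation gives 15.5 kcal/mol for the 3-nitrophenyl member and 17.6 kcal/mol for the tert-butyl member: the 3-nitrophenyl member has the lower one, by 2.1 kcal/mol. The barriers move by -7.0 kcal/mol for the 3-nitrophenyl member and by -7.2 kcal/mol for the tert-butyl member between B3LYP/def2-SVP and B3LYP-D3(BJ)/def2-SVP; taken as the tert-butyl member's barrier less the 3-nitrophenyl member's, the gap is +2.3 kcal/mol at B3LYP/def2-SVP and +2.1 kcal/mol at B3LYP-D3(BJ)/def2-SVP, a move of 0.2 kcal/mol. With 420 pairs of 327 reactions of this class counted, barriers move by 6.4 kcal/mol in the median, gaps by 0.6 kcal/mol, each taken without its sign; in eight of ten pairs the gap moves by 1.4 kcal/mol at most; where the gap is called at B3LYP/def2-SVP, in 213 pairs, the order holds at B3LYP-D3(BJ)/def2-SVP in 163, turns in 7 and is too close to call in 43; this pair is among those counted. When a further pair of the class is taken up, take the gap at B3LYP/def2-SVP as the estimate of the gap at B3LYP-D3(BJ)/def2-SVP, usually to within 1.4 kcal/mol; a single barrier is another matter: its median move, 6.4 kcal/mol, is at least twice the gap's, 0.6 kcal/mol; these numbers leave aside how near either level comes to the truth. This pair's own move of the gap, 0.2 kcal/mol, lies within the 1.4 kcal/mol of eight in ten; the 3-nitrophenyl member has the lower barrier at B3LYP/def2-SVP and at B3LYP-D3(BJ)/def2-SVP alike: the order holds.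

How often such an estimate holds was counted on some computed cases of the class; for further cases it may hold less often.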